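Start with the structures as drawn. In `OC[C:8]#[C:9][CH2:5][OH:4]` the carbon C5 carries the hydroxyl oxygen O4 and the hydrogen H5, and it is joined to the alkyne carbon C9, which is triply bonded to C8. The step written as `OC[C:8]#[C:9][CH2:5][OH:4]>>OC[C-:8]=[C:9]=[CH+:5].[OH2:4]` expels water from that one carbon. O4-H5 forms, C5-H5 breaks and O4-C5 breaks, and the three reacting atoms close a ring of three at the transition state. What remains is `[CH+:5]=[C:9]=[C-:8]CO`. The second member, `[CH:8]#[C:9][CH2:5][OH:4]`, does the same thing and leaves `[CH+:5]=[C:9]=[CH-:8]`. The one change is the group on C8: hydroxymethyl in one member, hydrogen in the other. C8 gains and gives up no atom; it sits at the remote end of the alkyne, with C9 between it and C5.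

What would one expect from that? The forecaster reasoned that a group this remote from C5 could act only through the alkyne and through the bonds. It thought that the carbon attached at C8 would feed some electron density toward C5 as the carbon-oxygen bond stretches. It also expected the oxygen of the hydroxymethyl group to pull on C8 and to steady the end that is drawn with the lone pair. The forecaster judged that the rigid linear alkyne would keep the group from touching the reacting hydroxyl directly. Both effects should therefore favour the hydroxymethyl member, and distance should keep the gap small.

For the energies, what follows is electronic energy at ωB97M-V/def2-TZVP on geometries from B3LYP-D3(BJ)/def2-SVP in the gas phase wherever nothing else is named, with each barrier counted from the minimum at the reactant end of the path. On the direction, the blind forecast that the hydroxymethyl member would have the lower barrier holds: the barrier in electronic energy above the minimum at the reactant end of the path at ωB97M-V/def2-TZVP//B3LYP-D3(BJ)/def2-SVP in the gas phase for the hydroxymethyl member, 77.0 kcal/mol, is lower than that for the hydrogen member, 78.5 kcal/mol. The calculation finds that the barrier in electronic energy above the minimum at the reactant end of the path at ωB97M-V/def2-TZVP//B3LYP-D3(BJ)/def2-SVP in the gas phase of the hydroxymethyl member lies 1.5 kcal/mol below that of the hydrogen member. On the size, the blind forecast of 1.5 kcal/mol for the gap by which the hydroxymethyl member would lie below the other, both barriers taken in electronic energy above the minimum at the reactant end of the path at ωB97M-V/def2-TZVP//B3LYP-D3(BJ)/def2-SVP in the gas phase, came out exactly right, which counts as a hit.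

Now the two transition states. A word on terms: by bond order is meant the Wiberg bond order in the IAO basis, at B3LYP-D3(BJ)/def2-SVP. The calculation finds that the two members are about the same in the O4-H5 distance, the O4-C5 distance, the share of its change in bond order that O4-H5 has made and the share of its change in bond order that C5-H5 has made, all at the transition state. O4-C5 is the bond next to the alkyne and the one to ask about at the start. Here the calculation gives that the share of its change in bond order that O4-C5 has made at the transition state of the hydrogen member, 75%, is larger than that at the transition state of the hydroxymethyl member, 53%. Within the hydrogen member, O4-C5 is further along than O4-H5 at the transition state of the hydrogen member. Within the other, at the transition state of the hydroxymethyl member, O4-H5 and O4-C5 are about equally far along, and at the transition state of the hydroxymethyl member, C5-H5 and O4-H5 are about equally far along. For the bond to the departing hydrogen, the calculation gives that C5-H5 at the transition state of the hydrogen member, 1.38 Å, is longer than that bond at the transition state of the hydroxymethyl member, 1.34 Å. As for where the step ends, the calculation finds that the reaction energy in electronic energy between the minima at the two ends of the path at ωB97M-V/def2-TZVP//B3LYP-D3(BJ)/def2-SVP in the gas phase for the hydrogen member, 72.0 kcal/mol, is higher than that for the hydroxymethyl member, 69.9 kcal/mol.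

How does the progress of O4-C5 go with the barrier in this pair? In this pair the lower barrier in electronic energy above the minimum at the reactant end of the path at ωB97M-V/def2-TZVP//B3LYP-D3(BJ)/def2-SVP in the gas phase goes with the smaller share of its change in bond order that O4-C5 has made at the transition state.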